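`CC(=O)[C:9]#[N+:7][O-:3].COC(=O)[CH:8]=[CH2:1]`

Read from the structures as drawn, an acetyl group sits on C9 of the first molecule, `CC(=O)[C:9]#[N+:7][O-:3]`, and a methyl ester group sits on C8 of the second, `COC(=O)[CH:8]=[CH2:1]`. The whole step is drawn as `CC(=O)[C:9]#[N+:7][O-:3].COC(=O)[CH:8]=[CH2:1]>>COC(=O)[C@@H:8]1[O:3][N:7]=[C:9](C(C)=O)[CH2:1]1`. As drawn, from left to right, this step is a 1,3-dipolar cycloaddition of a nitrile oxide to an alkene.

In the first molecule, C9 carries the acetyl group through its carbonyl carbon and is triply bonded to N7. N7 bears a formal positive charge and is joined to O3, the end atom of the chain, which bears a formal negative charge. N7 and O3 carry no further group. In the second molecule, C8 holds one hydrogen and the ester group, the latter through its carbonyl carbon. C1, at the other end of the double bond, is a methylene end with two hydrogens and no other group. C9, N7 and O3 make up a chain of three atoms, and C1 and C8 are the two atoms of the double bond.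

Two bonds form: C9-C1 joins the carbon bearing the acetyl group to the methylene end, and O3-C8 joins the oxygen to the carbon that holds the ester group. C9-N7 drops to a double bond, and C1-C8 drops to a single bond. No bond within the acetyl group or the ester group changes. At the saddle point the reacting atoms form a ring of five atoms.

The product holds a new ring of five atoms, closed through O3, N7, C9, C1 and C8. In it, C9 bears the acetyl group, C1 is a ring methylene, C8 is a stereocentre with its hydrogen and ester group, and N7 and O3 carry no formal charge.

Counted from the separated molecules; in this class two molecules meet at the saddle point; all at B3LYP-D3(BJ)/def2-SVP in the gas phase, the geometries and harmonic frequencies too. Added here is the change in zero-point energy, the energy that a molecule's vibrations keep even at absolute zero. In electronic energy 2.9 kcal/mol, with zero-point energy 3.6 kcal/mol: this reaction's correction comes to +0.7 kcal/mol. 1,460 reactions counted for the class: a median correction of +0.8 kcal/mol, four in five between +0.2 kcal/mol and +1.2 kcal/mol. What to try on a further reaction of the class: add 0.8 kcal/mol, allow a margin of 0.6 kcal/mol; at least four cases in five stayed inside that. Here: 2.9 kcal/mol plus 0.8 kcal/mol makes 3.7 kcal/mol, against 3.6 kcal/mol computed: 0.1 kcal/mol apart, inside the margin.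

How often such an estimate holds was counted on some computed cases of the class; for further cases it may hold less often.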